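Student: In `C[C@H:7]([C:8]#[CH:3])[CH2:2][C:9]#[N:4]>>C[C@@H:7]1[CH:3]=[C:8]1[N:4]=[C:9]=[CH2:2]`, what happens to the bonds along the way, and how high is the climb?

Tutor: Start with the ring of six reacting atoms at the transition state: C7, C2, C9, N4, C8 and C3. In the reactant `C[C@H:7]([C:8]#[CH:3])[CH2:2][C:9]#[N:4]`, C7 carries a methyl group, the alkyne carbon C8 and the methylene carbon C2. C8 is triply bonded to the terminal carbon C3, and C2 leads on to the cyano group made of C9 and N4. In the product `C[C@@H:7]1[CH:3]=[C:8]1[N:4]=[C:9]=[CH2:2]`, C7, C3 and C8 make a three-membered ring, and N4 hangs on C8 as the start of a cumulated chain that runs through C9 to C2.

Now read off what has to change. C7-C3 forms, and this closes the small ring. N4-C8 forms as well. C7-C2 breaks, which frees the methylene end from the stereocentre. Around these, C2-C9 rises to a double bond, C9-N4 drops to a double bond, and C8-C3 drops to a double bond.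

That leaves several open questions. Do these changes come in one stage or in several? Where on the path does the transition state lie? How do the breaking bond and the new bond to nitrogen stand relative to each other there? And how high is the barrier?

Two conventions before we walk the path. On bonding, the charges are IAO charges and the bond orders are of Wiberg's kind, in the IAO basis. On energies, what follows is electronic energy at B3LYP-D3(BJ)/def2-SVP in the gas phase wherever nothing else is named, with each barrier counted from the minimum at the reactant end of the path.

Look at the reactant end, and there at the distances from N4 to C8 and from C3 to C7, alongside the bond that is to break: at 1% of the stretch of the path in which the bonds change the electronic energy at B3LYP-D3(BJ)/def2-SVP in the gas phase is 38.3 kcal/mol above the minimum at the reactant end of the path, with C7-C3 at 2.59 Å (bond order 0.03), N4-C8 at 2.22 Å (0.08), C7-C2 at 1.69 Å (0.90).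

As for the shape of the path, along the path the bonds change in one stage.

Next, keep your eye on the same three bonds at the top. In the calculation, the transition state comes at 56% of the stretch of the path in which the bonds change, and judged by how far the bond changes have come, the transition state is central. The geometry there is worth seeing in detail: at 56% of the stretch of the path in which the bonds change the electronic energy at B3LYP-D3(BJ)/def2-SVP in the gas phase is 90.0 kcal/mol above the minimum at the reactant end of the path, with C7-C3 at 2.20 Å (bond order 0.45), N4-C8 at 1.64 Å (0.68), C7-C2 at 2.32 Å (0.34). For the breaking bond and the new bond to nitrogen, C7-C2 and N4-C8 are about equally far along at the transition state.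

Now the height. The path's own summit corresponds to a 90.0 kcal/mol barrier in electronic energy above the minimum at the reactant end of the path at B3LYP-D3(BJ)/def2-SVP in the gas phase. A single-point energy on the same geometries yields a 99.6 kcal/mol barrier in electronic energy above the minimum at the reactant end of the path at ωB97M-V/def2-TZVP//B3LYP-D3(BJ)/def2-SVP in the gas phase.

Finally, go to the product end and check the three-membered ring, the bond from nitrogen to C8, and the separation of C2 from C7: at 98% of the stretch of the path in which the bonds change the electronic energy at B3LYP-D3(BJ)/def2-SVP in the gas phase is 63.0 kcal/mol above the minimum at the reactant end of the path, with C7-C3 at 1.71 Å (bond order 0.87), N4-C8 at 1.42 Å (1.01), C7-C2 at 2.84 Å (0.02).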